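Look first at what sits on the reacting carbons. The reaction as drawn is `[CH2:5]=[NH+:3][CH2-:6].C/[CH:1]=[CH:2]\CC#N>>C[C@@H:1]1[CH2:5][NH:3][CH2:6][C@@H:2]1CC#N`. The dipole `[CH2:5]=[NH+:3][CH2-:6]` is bare: its two end carbons, C5 and C6, carry nothing but hydrogens, and N3 in the middle carries one hydrogen and the formal positive charge. The formal negative charge is drawn on C6. The alkene `C/[CH:1]=[CH:2]\CC#N` is drawn cis, with a methyl group on C1 and a cyanomethyl group on C2. The cyano group stands one methylene away from C2, off the double bond.

Two bonds form, C5-C1 and C6-C2. C1-C2 and C5-N3 each drop to a single bond. The ring that closes holds five atoms, C1, C2, C6, N3 and C5, and the product is `C[C@@H]1CNC[C@@H]1CC#N`, with the methyl and cyanomethyl groups on neighbouring ring carbons.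

The bond list gives no fork here. Both paths start from these two molecules, make these two bonds and reach this drawn product. They go by two names, exo and endo.

The forecaster reasoned that the dipole would offer no extended pi system to help either path. It argued that electrostatics would be what remained. It reasoned that the cyano group would be drawn weakly to the protonated nitrogen on the endo path. The forecaster expected that this attraction would give the endo path the lower barrier, and that the two barriers would lie close.

A word on the energies before any of them appear: unless something else is named, an energy here is an electronic energy at ωB97M-V/def2-TZVP on geometries from B3LYP-D3(BJ)/def2-SVP in the gas phase and a barrier is counted from the separated molecules. Take the order of the two paths: the blind forecast that the endo path would have the lower barrier holds: the barrier in electronic energy above the separated molecules at ωB97M-V/def2-TZVP//B3LYP-D3(BJ)/def2-SVP in the gas phase on the exo path, -0.6 kcal/mol, is higher than that on the endo path, -3.5 kcal/mol. The blind forecast of 1.5 kcal/mol for the gap by which the endo path would lie below the other, both barriers taken in electronic energy above the separated molecules at ωB97M-V/def2-TZVP//B3LYP-D3(BJ)/def2-SVP in the gas phase, came out 1.4 kcal/mol too small, which counts as a hit.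

Stated as a plain difference from the calculation, the barrier in electronic energy above the separated molecules at ωB97M-V/def2-TZVP//B3LYP-D3(BJ)/def2-SVP in the gas phase of the exo path lies 2.9 kcal/mol above that of the endo path. On these barriers, the endo path is favoured over the exo path, of the paths computed. A second set of barriers comes from the method that made the structures: the barrier in electronic energy above the separated molecules at B3LYP-D3(BJ)/def2-SVP in the gas phase on the exo path, -3.4 kcal/mol, is higher than that on the endo path, -6.6 kcal/mol. At the product end, the reaction energy in electronic energy between the separate, relaxed molecules of the two sides at ωB97M-V/def2-TZVP//B3LYP-D3(BJ)/def2-SVP in the gas phase on the endo path, -73.9 kcal/mol, and that on the exo path, -73.9 kcal/mol, are about the same.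

Now the two saddle points themselves, and one more convention: bond orders are Wiberg bond orders in the IAO basis, at B3LYP-D3(BJ)/def2-SVP. The transition state is early in both paths. On bond progress, C5-C1 and C6-C2 are about equally far along at the endo transition state, and C5-C1 and C6-C2 are about equally far along at the exo transition state. The two paths are about the same in the C5-C1 distance, the share of its change in bond order that C5-C1 has made and the share of its change in bond order that C6-C2 has made, all at the transition state.

Where the two paths part is in the distances between the reacting carbons. The endo structure has 2.43 Å for C5-C1 and 2.53 Å for C6-C2 at the endo transition state. The optimised exo structure has 2.40 Å for C5-C1 and 2.60 Å for C6-C2 at the exo transition state. Setting one bond beside itself across the pair, C6-C2 at the exo transition state, 2.60 Å, is longer than that bond at the endo transition state, 2.53 Å.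

Does the C6-C2 distance at the transition state go along with the barrier in this pair?

In this pair the lower barrier in electronic energy above the separated molecules at ωB97M-V/def2-TZVP//B3LYP-D3(BJ)/def2-SVP in the gas phase goes with the shorter C6-C2 distance at the transition state.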